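The groups at the reacting atoms can be read straight from the drawn reaction, `CC(C)(c1ccc(C#N)cc1)[CH:9]=[O+:3][BH3-:7]>>CC(C)(c1ccc(C#N)cc1)[CH2:9][O:3][BH2:7]`. On the left, C9 carries one hydrogen and one carbon substituent, and it is joined to O3 by a double bond. That substituent is a quaternary carbon: it bears two methyl groups and a benzene ring, and its fourth bond goes to C9. The benzene ring carries a cyano group para to the quaternary carbon. O3 has no substituent beyond C9 and B7, and it bears a formal positive charge. B7 bears a formal negative charge and carries three hydrogens, one of which is H7. No carbon sits on B7, and O3 is the one heteroatom on C9.

As drawn, from left to right, this step is a hydride shift from boron to carbon in the Lewis adduct of a borane and a carbonyl compound.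

Between the two sides, the hydrogen named H7 changes partners. B7-H7 breaks and H7-C9 forms, in the same step. B7 and C9 are both bonded to O3 as drawn, so H7 passes between two atoms that have O3 between them, within one molecule. C9-O3 drops to a single bond. On the right, C9 carries two hydrogens, the former H7 and the one it had on the left, and it links O3 to the quaternary carbon. O3 is bound by single bonds to C9 and B7, and B7 carries two hydrogens. The formal charges on O3 and B7 are gone, and the product is drawn as a neutral molecule. B7-O3 is drawn as a single bond on both sides, so the drawing alone says nothing of any change there. The two methyl groups, the benzene ring and the cyano group are drawn the same on both sides, and none of their bonds is among those that change. The drawings leave one matter open. How high does the saddle point stand, and where is H7 between B7 and C9 when the path crosses it?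

At B3LYP-D3(BJ)/def2-SVP in the gas phase: electronic energies, counted from the minimum at the reactant end of the path; a bond's progress is the share made of its change in Wiberg bond order between the path's two ends. The barrier comes to 14.8 kcal/mol, the reaction energy to -37.7 kcal/mol. The saddle point has H7-C9 at 2.10 Å (bond order 0.06) and B7-H7 at 1.24 Å (bond order 0.88). On the mean the two forming and breaking bonds have come 6% of their way at the saddle point; the 85 steps of its class computed alike show a median of 10%, eight of ten between 4% and 14%: this step lies inside that span. These steps split at their median reaction energy, -37.5 kcal/mol: the more downhill half has its saddle points at a median of 12%, the other half at 10%: 2 points apart, the more downhill half the further along, but step by step the tie is weak (a correlation of -0.16 between reaction energy and progress; short of -0.50): in this class the two halves do not part clearly; this step is of the more downhill half. Its class beside two others computed alike, in the order of their median reaction energies; each gives that median and the median of how far the bonds have come at the saddle points: this step's own class, 85 steps: -37.5 kcal/mol, 10%; 245 steps of the kind a [2+2] cycloaddition of two ketenes to a 4-alkylidene beta-lactone (the diketene type): -30.7 kcal/mol, 33%; 181 steps of the kind a retro-Diels-Alder loss of an alkyne from a 7-oxanorbornadiene to a furan: +11.1 kcal/mol, 60%. A next step of this step's class has 6 points to allow for around the class's median: eight of ten or more of its steps keep within that.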